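Look first at what sits on the reacting atoms. In `CC(=O)O/[CH:7]=[CH:6]/[CH:2]=[CH2:1]` the four carbons C1, C2, C6 and C7 make a chain of alternating double and single bonds, and C7 carries the oxygen of an acetate group while C1 is a plain methylene end. In `C/[CH:5]=[CH:8]/C#N` the double bond C5-C8 has a methyl group on C5 and a cyano group on C8. Which bonds must change? C1-C5 forms and C7-C8 forms, C2-C6 rises to a double bond, C1-C2, C6-C7 and C5-C8 drop to single bonds, and the product `CC(=O)O[C@H]1C=CC[C@H](C)[C@H]1C#N` is a ring of six carbons with acetate, cyano and methyl on three neighbouring carbons. At the transition state the reacting atoms form a ring of six atoms, and the arrangement is endo.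

How high would you put the climb with no computer at hand? The forecaster reasoned that the ester oxygen pushes electron density into the diene and that the cyano group pulls it out of the alkene. It thought that this pairing should ease the reaction compared with an unsubstituted case. It reasoned that the cyano group is only a moderate acceptor and that the methyl group on C5 should make the alkene less willing. For the reaction energy the forecaster argued that trading two pi bonds for two sigma bonds in a six-membered ring should release a great deal of energy.

Now you need a convention: the level is ωB97M-V/def2-TZVP//B3LYP-D3(BJ)/def2-SVP in the gas phase and the energies are given in electronic energy, unless something else is named; a barrier is counted from the separated molecules. For this saddle point the calculation finds a barrier of 18.9 kcal/mol in electronic energy above the separated molecules at ωB97M-V/def2-TZVP//B3LYP-D3(BJ)/def2-SVP in the gas phase. On the height of the climb, the blind forecast of 22.0 kcal/mol for the barrier in electronic energy above the separated molecules at ωB97M-V/def2-TZVP//B3LYP-D3(BJ)/def2-SVP in the gas phase came out 3.1 kcal/mol too high. From reactants to product there is a -45.3 kcal/mol reaction energy in electronic energy between the separate, relaxed molecules of the two sides at ωB97M-V/def2-TZVP//B3LYP-D3(BJ)/def2-SVP in the gas phase. The blind forecast of -40.0 kcal/mol for the reaction energy in electronic energy between the separate, relaxed molecules of the two sides at ωB97M-V/def2-TZVP//B3LYP-D3(BJ)/def2-SVP in the gas phase came out 5.3 kcal/mol too high.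

Is that one barrier the whole story? Walk through the kinds of energy with me. With vibrations included at their lowest level, going from electronic energy to electronic energy with zero-point energy at B3LYP-D3(BJ)/def2-SVP in the gas phase raises the barrier, counted from the separated molecules, by 2.0 kcal/mol. The thermal step brings you to a barrier of 19.9 kcal/mol in enthalpy above the separated molecules at ωB97M-V/def2-TZVP//B3LYP-D3(BJ)/def2-SVP in the gas phase. Then comes a barrier of 34.2 kcal/mol in free energy (harmonic, 1 atm) above the separated molecules at ωB97M-V/def2-TZVP//B3LYP-D3(BJ)/def2-SVP in the gas phase. What is the treatment of low modes after Grimme? Each vibration's entropy is placed between that of a harmonic oscillator and that of a free rotor, closer to the rotor the softer the vibration is, while zero-point energy and enthalpy stay harmonic. With it you get a barrier of 35.0 kcal/mol in free energy (low modes after Grimme, 1 atm) above the separated molecules at ωB97M-V/def2-TZVP//B3LYP-D3(BJ)/def2-SVP in the gas phase. Change the standard state as well and the same saddle point stands at a barrier of 33.1 kcal/mol in free energy (low modes after Grimme, 1 M) above the separated molecules at ωB97M-V/def2-TZVP//B3LYP-D3(BJ)/def2-SVP in the gas phase.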